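Across `CC[C:2]#[N+:4][CH2-:3].C[C:1]#[C:6]c1ccc(Cl)cc1>>CC[C:2]1=[N:4][CH2:3][C:1](C)=[C:6]1c1ccc(Cl)cc1`, the bonds to be made are C2-C6 and C3-C1. The step drawn here, read from left to right, is a 1,3-dipolar cycloaddition of a nitrile ylide to an alkyne.

What does the left side hold? The nitrile ylide `[CH2-:3][N+:4]#[C:2]CC` is a chain of three heavy atoms with an ethyl group at one end. C3 is its methylene end and carries a formal negative charge. N4 carries a formal positive charge and stands between C3 and C2, with a triple bond to C2. The alkyne `C[C:1]#[C:6]c1ccc(Cl)cc1` has its triple bond between C1 and C6.

What stands on the right? The product `CC[C:2]1=[N:4][CH2:3][C:1](C)=[C:6]1c1ccc(Cl)cc1` is one neutral molecule, built on a five-membered ring of four carbons and one nitrogen. Its ring atoms, in order, are C2, N4, C3, C1 and C6.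

Which bonds are gone? The drawing loses none outright. C6-C1 is a triple bond in the alkyne and a double bond in the product. The carbon-nitrogen triple bond of the ylide appears as a double bond in the product, and the two formal charges are absent there.

What sits at the four carbons that take new bonds? C2 bears the ethyl group, C3 two hydrogens, C1 a methyl group and C6 a phenyl ring with chlorine in the para position. The new bond C2-C6 joins the ethyl-bearing carbon to the aryl-bearing carbon, and the new bond C3-C1 joins the methylene carbon to the methyl-bearing carbon.

Reaction energies are differences between the separate, relaxed molecules of the two sides; the energies are electronic, in the gas phase; both levels are run on one set of geometries, from B3LYP-D3(BJ)/def2-SVP. This step's reaction energy is -88.8 kcal/mol at M06-2X/def2-TZVP and -94.7 kcal/mol at ωB97M-V/def2-TZVP; that is a shift of -5.9 kcal/mol. For this class (296 counted steps), the median shift is -4.8 kcal/mol and eight of ten fall between -5.7 kcal/mol and -4.2 kcal/mol; this step is among those counted and lies under that span. For a further step in this class, the class's rule gives its reaction energy at ωB97M-V/def2-TZVP as the one at M06-2X/def2-TZVP less 4.8 kcal/mol, usually to within 0.9 kcal/mol, as far as that span reaches from the median; that margin is on the change of level alone. This step by the rule: -88.8 kcal/mol less 4.8 kcal/mol comes to -93.6 kcal/mol; at ωB97M-V/def2-TZVP the calculation gives -94.7 kcal/mol, 1.1 kcal/mol away, outside the margin.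

How often such an estimate holds was counted on some computed cases of the class; for further cases it may hold less often.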